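Bonds to make and break in `Cc1cc(-c2ccc([N+](=O)[O-])cc2)c[c:1]([N:4]=[N+:6]=[N-:5])[n:8]1>>Cc1cc(-c2ccc([N+](=O)[O-])cc2)c[c:1]2[n:4][n:6][n:5][n:8]12`: N8-N5 is the one new bond, and nothing drawn as a bond on the left breaks. C1-N4 gains double-bond character on the way across.

The step drawn here, read from left to right, is an azide-tetrazole ring closure.

Reading the left side: the azide group hangs on C1, with N4 attached to the ring, N6 in the middle and N5 at the free end. N8 is the ring nitrogen right next to C1, so joining N5 to N8 closes a loop through C1, N4 and N6. The product carries a five-membered ring of four nitrogens and one carbon, fused to the original six-membered ring. The methyl group stands on the other carbon next to N8, and the nitrophenyl group stands on the carbon across the ring from N8. Neither group has a bond on the change list for this step.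

Geometries: the saddle point and the minima on both sides were optimised at B3LYP-D3(BJ)/def2-SVP, in the gas phase. The levels ωB97M-V/def2-TZVP and ωB97X-D/6-311+G(d,p) are single points on those same structures.

Open questions for later me: how high is the saddle point above the azide, how far does that number differ from level to level, and where does the fused ring end up relative to the azide?

The setting, unless another is named: electronic energy, B3LYP-D3(BJ)/def2-SVP, the gas phase, with a barrier measured from the reactant at its lowest located minimum.

Shifts come next, one level at a time. Taking the first single-point level, from B3LYP-D3(BJ)/def2-SVP to ωB97M-V/def2-TZVP//B3LYP-D3(BJ)/def2-SVP the barrier, counted from the reactant at its lowest located minimum, moves by 0.2 kcal/mol: the two values count as about the same; both barriers are in electronic energy in the gas phase. Turning to the second one, from B3LYP-D3(BJ)/def2-SVP to ωB97X-D/6-311+G(d,p)//B3LYP-D3(BJ)/def2-SVP the barrier, counted from the reactant at its lowest located minimum, moves by 0.5 kcal/mol: the two values count as about the same; both barriers are in electronic energy in the gas phase.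

Now the heights themselves, in the same order of levels: the barrier in electronic energy above the reactant at its lowest located minimum in the gas phase, always with the saddle point and the minima on both sides as optimised at B3LYP-D3(BJ)/def2-SVP, comes to 20.0 kcal/mol at B3LYP-D3(BJ)/def2-SVP, 19.8 kcal/mol at ωB97M-V/def2-TZVP and 20.5 kcal/mol at ωB97X-D/6-311+G(d,p).

The far end of the path gets its own note. For the azide going over to the fused ring, the optimisation level itself yields a reaction energy of -0.1 kcal/mol at B3LYP-D3(BJ)/def2-SVP in the gas phase, in electronic energy, between the reactant and the product, each at its lowest located minimum. The first single point on those structures comes to a reaction energy of -5.2 kcal/mol at ωB97M-V/def2-TZVP//B3LYP-D3(BJ)/def2-SVP in the gas phase, in electronic energy, between the reactant and the product, each at its lowest located minimum. The second one comes to a reaction energy of -4.2 kcal/mol at ωB97X-D/6-311+G(d,p)//B3LYP-D3(BJ)/def2-SVP in the gas phase, in electronic energy, between the reactant and the product, each at its lowest located minimum.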